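`Clc1ccccc1CC[S@H+:8][SiH2-:7]>>Clc1ccccc1CC[S:8][SiH3:7]`

`COc1cccc(CC[S@@H+:8][SiH2-:7])c1>>COc1cccc(CC[S:8][SiH3:7])c1`

Each of the two reactions drawn here, read from left to right, is a shift of a hydrogen from sulfur to silicon in the Lewis adduct of a silylene with a single thiol molecule, the second half of the insertion into the S-H bond, computed in the gas phase.

The 2-chlorophenyl member and the 3-methoxyphenyl member share one reacting core. S8 bears a formal positive charge and is bonded to H8, to Si7 and to a chain of two methylene carbons that ends on a benzene ring. Si7 bears a formal negative charge and two hydrogens. In both reactions the S8-H8 bond breaks and the Si7-H8 bond forms, and the two formal charges disappear. S8 and Si7 are joined on both sides of the arrow. The one group that is changed stands on the benzene ring. In the 2-chlorophenyl member a chlorine sits on the ring carbon next to the one that bears the chain. In the 3-methoxyphenyl member a methoxy group sits on the ring with a single ring carbon between its own ring carbon and the one that bears the chain. Each group lies further off, on the ring beyond the two methylene carbons, away from any atom that gains or loses a bond. Each product is a neutral sulfide: S8 holds the chain and a silyl group, and Si7 carries three hydrogens, the former H8 among them.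

A barrier means, for both members, the height above the reactant at its lowest located minimum; one set of geometries, from the gas phase, serves both media; two barriers that lie 1.0 kcal/mol or less apart count as too close to call; all barriers here are electronic energies from one level, B3LYP-D3(BJ)/def2-SVP. In the gas phase the calculation gives 16.9 kcal/mol for the 2-chlorophenyl member and 16.1 kcal/mol for the 3-methoxyphenyl member: the two lie 0.8 kcal/mol apart, too close to call. For the 2-chlorophenyl member the barrier in a conductor-like polarizable continuum model of acetonitrile is 21.1 kcal/mol, for the 3-methoxyphenyl member it is 19.8 kcal/mol; the 3-methoxyphenyl member's is the lower by 1.3 kcal/mol. Going from the gas phase to the conductor-like model of acetonitrile, the barrier of the 2-chlorophenyl member moves by +4.2 kcal/mol, that of the 3-methoxyphenyl member by +3.7 kcal/mol; with its sign, as the 3-methoxyphenyl member's barrier less the 2-chlorophenyl member's, the gap reads -0.8 kcal/mol and then -1.3 kcal/mol: a move of 0.5 kcal/mol. With 123 pairs of 117 reactions of this class counted, the sizes of the moves have these medians: 4.0 kcal/mol for a barrier, 0.5 kcal/mol for a gap; for eight of ten gaps the move is 0.9 kcal/mol or less; 50 of the pairs have a gap that is called in the gas phase: in the conductor-like model of acetonitrile the order is kept in 31 of these, turned round in none and too close to call in 19; this pair is among those counted. When a further pair of the class is taken up, what the gap is in the gas phase serves as the estimate in the conductor-like model of acetonitrile, and eight of ten stay within 0.9 kcal/mol of that; a barrier by itself moves by 4.0 kcal/mol in the median, at least twice as far as a gap (0.5 kcal/mol); how true the continuum model is lies outside these numbers. The gap of this pair moves by 0.5 kcal/mol, which lies within the 0.9 kcal/mol that covers eight cases of ten; too close to call in the gas phase, the pair's order is called in the conductor-like model of acetonitrile: the 3-methoxyphenyl member has the lower barrier.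

How often such an estimate holds was counted on some computed cases of the class; for further cases it may hold less often.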